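In `FC(F)(F)OC/[C:5](=[O+:6]/[O-:1])[CH2:4]OC(F)(F)F>>FC(F)(F)OC/[C:5]([O:6][OH:1])=[CH:4]\OC(F)(F)F`, H4-O1 forms. H4-C4 breaks in the same step. The step drawn here, read from left to right, is a 1,4-shift of a hydrogen from the syn alkyl group of a carbonyl oxide to its end oxygen. The reactant is a carbonyl oxide: C5 carries a double bond to O6, and O6 is bonded to the end oxygen O1. As drawn, O6 has a formal positive charge and O1 a formal negative charge. C5 has two further substituents of the same constitution: each is a methylene carbon bearing a trifluoromethoxy group, in which an oxygen links that carbon to a carbon with three fluorine atoms. One of these methylene carbons is the reacting carbon C4. It holds H4, another hydrogen, the oxygen of its trifluoromethoxy group and C5. Between C4 and O1 the drawn chain runs through C5 and O6. In the product, C4-C5 rises to a double bond and C5-O6 drops to a single bond. O1 now bears the former H4 as the end of a hydroperoxide group on C5, the two formal charges are gone, and C4 bears one hydrogen. Electronic energies in the gas phase, barriers from the reactant at its lowest located minimum; both levels on geometries from B3LYP-D3(BJ)/def2-SVP. +0.2 kcal/mol: by so much this step's barrier moves from B3LYP/def2-SVP, 15.4 kcal/mol, to B3LYP-D3(BJ)/def2-SVP, 15.6 kcal/mol. Of its class 52 steps are computed alike: for them that move has a median of +0.2 kcal/mol, and eight of ten lie between -0.6 kcal/mol and +1.9 kcal/mol: this step lies inside that span. In the median the class hardly moves, by +0.2 kcal/mol: what matters is the allowance; what carries over to a next step computed alike is the barrier at B3LYP/def2-SVP plus the class's median, with an allowance of 1.7 kcal/mol, as an estimate of the barrier at B3LYP-D3(BJ)/def2-SVP: in the class itself that held for eight of ten or more of the steps. Taken as it is, this step's barrier at B3LYP/def2-SVP misses the one at B3LYP-D3(BJ)/def2-SVP by 0.2 kcal/mol; adding the median gives 15.6 kcal/mol and leaves 0.0 kcal/mol: within the allowance. This step belongs to the 52 steps counted.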